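`c1(ccc(F)cc1)C(CC[N:8]1CCC(c2ccc(cc2)F)CC1)=O.C[CH2:4][Br:1]`

Exam question: how high is the barrier of this step, and which numbers can be quoted for it?

The bonds N8-C4 and C4-Br1 change in `c1(ccc(F)cc1)C(CC[N:8]1CCC(c2ccc(cc2)F)CC1)=O.C[CH2:4][Br:1]>>C[CH2:4][N@+:8]1(CCC(=O)c2ccc(F)cc2)CC[C@H](c2ccc(F)cc2)CC1.[Br-:1]`: N8-C4 forms, and C4-Br1 breaks. In the substrate N8 is a ring nitrogen bonded to three carbons, with no formal charge; in the product it is bonded to four carbons and bears a positive charge, and Br1 stands alone as bromide with a negative charge. C4, the methylene carbon of the bromoethane, is bonded to Br1 in the reactant and to N8 in the product. In kind, the step is a substitution of halide by a tertiary amine.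

The reactant side holds two molecules, the product side two ions, and one saddle point lies between them. How high does it lie? In which kind of energy is that height given? And from which zero is it counted, with two molecules on the reactant side?

Throughout, barriers start from the isolated molecules, in gas-phase electronic energy, unless noted. The source of the energies and coordinates is a neural network potential, OrbMol v2.

The saddle point of this step stands at a barrier of 24.5 kcal/mol, in electronic energy, above the separated molecules. The barrier is that of a single initial conformer.

Next comes the kind of energy. The treatment of low modes after Grimme gives each vibration an entropy between that of a harmonic oscillator and that of a free rotor, the softer the vibration, the closer to the rotor, while zero-point energy and enthalpy stay harmonic. The barrier measured from the isolated molecules goes up by 15.2 kcal/mol when free energy (298 K and 1 atm, low modes after Grimme) replaces electronic energy. For the same saddle point the calculation then finds a barrier of 39.7 kcal/mol, in free energy, above the isolated molecules.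

Now the zero of the count. The reactant side offers two: the two molecules apart, or the two partners held as one pair. From the partners' complex the electronic barrier is 5.8 kcal/mol higher than from the separated molecules. Quoted that way, the saddle point of the same step carries a barrier of 30.3 kcal/mol, in electronic energy, above the partners' complex. The free-energy counterpart is a barrier of 33.2 kcal/mol, in free energy, above the complex of both partners. The potential aims to copy ωB97M-V with def2-TZVPD.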